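Question: how does the step `COC(=O)O[c:7]1nc[cH:1][n:5][n:9]1.COCC[C:3]#[CH:4]>>COCC[c:3]1[cH:1]cn[c:7](OC(=O)OC)[cH:4]1.[N:5]#[N:9]` run, bond by bond, and where does it end?

On C7 of the six-membered ring sits the carbonate group, attached through an oxygen atom, and C7 is also bonded to N9 and to the other ring nitrogen. C1 carries a hydrogen and is bonded to N5, and N5 and N9 are joined to each other. In the alkyne, C4 is the terminal carbon with its hydrogen, and C3 carries the methoxyethyl chain. Partner A is `COC(=O)O[c:7]1nc[cH:1][n:5][n:9]1`, which bears C1, N5, C7 and N9, and partner B is `[CH:4]#[C:3]CCOC`, which bears C3 and C4.

Two bonds form, C7-C4 and C1-C3, and two break, C7-N9 and N5-C1. N5 and N9 leave as dinitrogen. As drawn, from left to right, this step is a Diels-Alder reaction of a triazine or pyridazine with an alkyne in which dinitrogen leaves in the same kinetic step. From the saddle point the path followed at this level leads down to the aromatic ring and dinitrogen and passes the bicyclic adduct's geometry without stopping at a minimum.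

How do the four bonds stand at the saddle point, and how does the change run along the path? The bond orders are of Wiberg's kind, in the IAO basis and the charges are IAO charges, at B3LYP-D3(BJ)/def2-SVP. The starting ring has C7-N9 at 1.33 Å at the reactant end of the path and N5-C1 at 1.33 Å. The saddle point has lengths of 2.13 Å for C7-C4 and 2.20 Å for C1-C3 and 1.38 Å for C7-N9 and 1.38 Å for N5-C1 at the transition state.

How far has each bond come? C7-C4 has made 25% of its change in bond order, and C1-C3 has made 23% of its change in bond order. For the breaking bonds, C7-N9 has made 16% of its change in bond order, and N5-C1 has made 15% of its change in bond order. On average the four forming and breaking bonds stand at 20% of their change in bond order, and this is an early transition state.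

What is the sequence? Along the path C7-C4 and C1-C3 change together, and along the path N5-C1 and C7-N9 change together. Between the pairs, along the path N5-C1 lags behind C7-C4, and along the path C1-C3 changes before C7-N9. The path runs in two stages through a single transition state, with no minimum between them.

Which partner gives electrons? Partner B has given up 0.08 e of charge at the transition state, and partner A has taken up 0.08 e of charge at the transition state. Which frontier pairing has the narrower separation? The gap from the HOMO of partner A to the LUMO of partner B at B3LYP-D3(BJ)/def2-SVP, 7.7 eV, is larger than the gap from the HOMO of partner B to the LUMO of partner A at B3LYP-D3(BJ)/def2-SVP, 4.4 eV.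

How high is the climb? Read every energy as electronic energy at ωB97M-V/def2-TZVP on geometries from B3LYP-D3(BJ)/def2-SVP in the gas phase unless the sentence names something else, and every barrier as measured from the separated molecules. The calculation gives a 25.0 kcal/mol barrier in electronic energy above the separated molecules at ωB97M-V/def2-TZVP//B3LYP-D3(BJ)/def2-SVP in the gas phase.

What does it cost to bend each partner into shape, and what comes back from their contact? In the computed breakdown, the 23.5 kcal/mol of electronic energy to distort partner A, the 13.8 kcal/mol of electronic energy to distort partner B and the electronic interaction energy of -16.8 kcal/mol between them add up to the barrier of 20.5 kcal/mol in electronic energy above the separated molecules at B3LYP-D3(BJ)/def2-SVP in the gas phase.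

Where does the step end? The new ring and dinitrogen stand at a reaction energy of -102.0 kcal/mol in electronic energy between the separate, relaxed molecules of the two sides at ωB97M-V/def2-TZVP//B3LYP-D3(BJ)/def2-SVP in the gas phase.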